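`CC(C)(C)OC(=O)[C@H:7]([C:8]#[CH:9])[O:1][S:5]C`

Five reacting atoms form the ring in which the bonds change at the saddle point: O1, S5, C9, C8 and C7. Which structures carry that ring? The step as drawn is `CC(C)(C)OC(=O)[C@H:7]([C:8]#[CH:9])[O:1][S:5]C>>CC(C)(C)OC(=O)[CH:7]=[C:8]=[CH:9][S@@:5](C)=[O:1]`. The step drawn here, read from left to right, is a [2,3]-sigmatropic rearrangement of a propargylic sulfenate to an allenyl sulfoxide.

What does the reactant hold at these atoms? In `[CH:9]#[C:8][C@H:7]([O:1][S:5]C)C(=O)OC(C)(C)C`, C7 is a stereocentre with four different partners: one hydrogen, the carbonyl carbon of the tert-butyl ester group, the alkyne carbon C8 and the oxygen O1. O1 links C7 to S5, and S5 bears a methyl group as its other partner. C8 and C9 share the triple bond of a terminal alkyne, and C9 bears one hydrogen.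

Which bonds form and which break? One bond forms, C9-S5, between the end of the alkyne and the sulfur. One bond breaks, C7-O1, and this parts the oxygen from the carbon that bears the ester group.

What happens to the other three bonds of the ring? C8-C7, a single bond in the reactant, rises to a double bond. O1-S5 also rises to a double bond. C9-C8, drawn triple in the reactant, is drawn double in the product.

What is new in the product? In `C[S@@:5](=[O:1])[CH:9]=[C:8]=[CH:7]C(=O)OC(C)(C)C`, C8 stands between two double bonds as the middle atom of an allene. S5 now bears the methyl group, C9 and O1, and it is the stereocentre as drawn. C7 keeps its hydrogen and the ester group and is a stereocentre no longer.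

Both barriers count from the reactant at its lowest located minimum, at B3LYP-D3(BJ)/def2-SVP in the gas phase, with geometries and harmonic frequencies of that level; in this class one molecule passes through the saddle point. Zero-point energy is what a molecule's vibrations keep at absolute zero; a barrier takes in its change from starting point to saddle point. The barrier goes from 19.2 kcal/mol in electronic energy to 17.8 kcal/mol with zero-point energy: by -1.4 kcal/mol. 66 reactions of the class are counted: their median correction is -1.5 kcal/mol, and four of five run from -1.8 kcal/mol to -1.3 kcal/mol. For a further reaction of the class: its electronic barrier less 1.5 kcal/mol, margin 0.3 kcal/mol: enough in at least four of five counted reactions. Here: 17.7 kcal/mol with the median correction, 17.8 kcal/mol by the calculation: 0.1 kcal/mol apart, inside the margin.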